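The bonds that have to be made and broken carry the atom labels of the reaction as drawn: `[H]/N=[C:5](\[O:3][C:6]#N)[O:8]C>>C[O:8][C:6]#N.N=[C:5]=[O:3]`. What changes in this step is this: a carbon-oxygen bond forms, two carbon-oxygen bonds break and a carbon-oxygen single bond becomes a double bond; the class of this step holds steps that start from one molecule, taken from two public data sets and computed anew, that share one pattern of such changes with it. For the class it counts which bonds change and which of them share an atom, nothing else in the molecule; no member has more than 10 non-hydrogen atoms. The reactant is one open-chain molecule built around C5. This carbon carries a double bond to a nitrogen that bears one hydrogen, and single bonds to the two oxygens O3 and O8. O8 bears a methyl group. O3 bears C6, the carbon of a cyano group, which ends in a triple bond to nitrogen. In the reactant, C6 and O8 are linked through O3 and C5. The new bond O8-C6 forms between these two ends of the chain. O3-C6 breaks and C5-O8 breaks, and these two losses divide the atoms into two separate molecules. C5-O3 rises to a double bond. At the saddle point the reacting atoms C5, O3, C6 and O8 form a ring of four atoms. In the product methyl cyanate, O8 now bears the cyano group through the new bond. In the product isocyanic acid, C5 now bears two double bonds, one to nitrogen and one to O3, and O3 has no other neighbour. The two barriers are taken from the minimum at the reactant end of the path; one level serves throughout, B3LYP-D3(BJ)/def2-SVP in the gas phase, for geometries and harmonic frequencies too; in this class one molecule passes through the saddle point. Vibrations keep half a quantum each even at absolute zero: the zero-point energy; its change on the way to the saddle point goes into the barrier. With zero-point energy the barrier of this step reads 56.6 kcal/mol, in electronic energy 58.3 kcal/mol: they differ by the correction, -1.7 kcal/mol. 110 of this class's steps give a median correction of -2.7 kcal/mol; their middle four fifths span -3.4 kcal/mol to -1.6 kcal/mol; the step told here lies inside that range. On a further step of the class take 2.7 kcal/mol off the electronic barrier and keep a margin of 1.1 kcal/mol: that held in at least four of five counted steps. The rule's answer for this step is 55.6 kcal/mol, the calculated barrier 56.6 kcal/mol; they part by 1.0 kcal/mol: inside the margin.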